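`CC(=O)[CH:1]=[N+:7]=[N-:4].COB(OC)[C:9]#[CH:2]`

What has to be known about this reaction is best asked one item at a time, beginning with the atoms. The reacting atoms form a ring of five at the transition state: C1, N7 and N4 from one partner, C2 and C9 from the other. The three-atom partner is `CC(=O)[CH:1]=[N+:7]=[N-:4]`, a chain in which C1 carries an acetyl group and a hydrogen, N7 holds the formal positive charge and the terminal N4 the negative one. The two-atom partner is `COB(OC)[C:9]#[CH:2]`, an alkyne in which C9 bears a boron atom with two methoxy groups and C2 bears only hydrogen. The product is `COB(OC)[C:9]1=[CH:2][N:4]=[N:7][C@@H:1]1C(C)=O`.

Reading the drawings side by side gives the list of changes. C1-C9 forms, and N4-C2 forms, so a five-membered ring closes. C1-N7 drops to a single bond. The triple bond C9-C2 is drawn as a double bond in the product. C1 ends as a stereocentre with four different neighbours.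

The drawings leave several things open. How high is the climb? Where on the path does the top lie? Do the two new bonds change together or one after the other? Does the path have one stage or several?

None of this can be discussed until the terms are fixed. For the energies, the level is B3LYP-D3(BJ)/def2-SVP in the gas phase and the energies are given in electronic energy, unless something else is named; a barrier is counted from the complex of the two partners. For the bonding, by bond order is meant the Wiberg bond order in the IAO basis, by charge the IAO charge.

The place to look at the outset is the pair of gaps that must close, between C1 and C9 and between N4 and C2. In the calculation, 4% into the stretch of the path in which the bonds change, the electronic energy at B3LYP-D3(BJ)/def2-SVP in the gas phase stands at 11.2 kcal/mol above the complex of the two partners; C1-C9 is 2.61 Å long (bond order 0.06), N4-C2 is 2.47 Å long (0.08).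

Next comes the height of the top itself. The computed path shows a barrier in electronic energy above the complex of the two partners at B3LYP-D3(BJ)/def2-SVP in the gas phase that comes to 20.9 kcal/mol. A sceptic asks for a second opinion on the same geometries, and that is a barrier in electronic energy above the complex of the two partners at ωB97M-V/def2-TZVP//B3LYP-D3(BJ)/def2-SVP in the gas phase that comes to 22.9 kcal/mol.

Where does this top lie? On the path, the transition state comes at 38% of the stretch of the path in which the bonds change. What does that position mean for the bonds? Judged by how far the bond changes have come, the transition state is early.

Now the question of order between the two new bonds. At the top, N4-C2 and C1-C9 are about equally far along at the transition state. Followed along the path, C1-C9 reaches half of its change at 54% of the stretch of the path in which the bonds change, and N4-C2 reaches half of its change at 51% of that stretch. As to the number of stages, the path runs in one stage.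

What remains is to look at the same two distances on the product side of the top, and at where the energy stands relative to the complex there. The optimised path has this: 76% into the stretch of the path in which the bonds change, the electronic energy at B3LYP-D3(BJ)/def2-SVP in the gas phase stands at 2.6 kcal/mol below the complex of the two partners; C1-C9 is 1.83 Å long (bond order 0.77), N4-C2 is 1.72 Å long (0.85).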